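Notes to self, starting from what sits where in `C[Si](C)(C)[CH:9]=[N+:4]=[N-:8].FC(F)(F)[C:2]#[CH:1]>>C[Si](C)(C)[C@@H:9]1[N:4]=[N:8][C:2](C(F)(F)F)=[CH:1]1`. C9 carries the trimethylsilyl group and one hydrogen, and it is the carbon end of the diazo unit, with N4 in the middle and N8 at the far end. On the alkyne, C2 bears the trifluoromethyl group and C1 bears a hydrogen. C9-C1 and N8-C2 are the two bonds that form, both in the same step. C9-N4 drops to a single bond, and C1-C2 goes from triple to double as drawn. The product is a ring of five atoms: C9, N4, N8, C2 and C1.

The step drawn here, read from left to right, is a 1,3-dipolar cycloaddition of a diazo compound to an alkyne.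

Before looking at any numbers, what should the structures give? The forecaster reasoned that the trifluoromethyl group would lower the empty orbital of the alkyne. It expected a fairly fast step, with a barrier well below that of an unactivated alkyne. The forecaster reasoned that giving up the alkyne pi bond and part of the diazo unit for two new sigma bonds would be strongly downhill. It also expected bare electronic energies to make that drop look large.

For these notes, energies are given in electronic energy at ωB97M-V/def2-TZVP//B3LYP-D3(BJ)/def2-SVP in the gas phase, unless something else is named, and a barrier is counted from the separated molecules. The calculation finds a barrier of 11.7 kcal/mol in electronic energy above the separated molecules at ωB97M-V/def2-TZVP//B3LYP-D3(BJ)/def2-SVP in the gas phase. On the height of the saddle point, the blind forecast of 14.0 kcal/mol for the barrier in electronic energy above the separated molecules at ωB97M-V/def2-TZVP//B3LYP-D3(BJ)/def2-SVP in the gas phase lies 2.3 kcal/mol over the calculated value.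

Now the kinds of energy, all for the same saddle point, starting from that bare electronic value. Zero-point energy is the vibrational energy a molecule keeps even at its lowest vibrational level. With that term included, the saddle point sits at a barrier of 12.6 kcal/mol in electronic energy with zero-point energy above the separated molecules at ωB97M-V/def2-TZVP//B3LYP-D3(BJ)/def2-SVP in the gas phase. Enthalpy comes next, as a barrier of 12.3 kcal/mol in enthalpy above the separated molecules at ωB97M-V/def2-TZVP//B3LYP-D3(BJ)/def2-SVP in the gas phase. The harmonic treatment of free energy then gives a barrier of 24.5 kcal/mol in free energy (harmonic, 1 atm) above the separated molecules at ωB97M-V/def2-TZVP//B3LYP-D3(BJ)/def2-SVP in the gas phase. Seen from the geometry's own level, going from electronic energy to free energy (harmonic, 1 atm) at B3LYP-D3(BJ)/def2-SVP in the gas phase raises the barrier, counted from the separated molecules, by 12.8 kcal/mol. Treating the low modes after Grimme gives a barrier of 25.6 kcal/mol in free energy (low modes after Grimme, 1 atm) above the separated molecules at ωB97M-V/def2-TZVP//B3LYP-D3(BJ)/def2-SVP in the gas phase. The standard state is the remaining choice. The harmonic figure there becomes a barrier of 22.6 kcal/mol in free energy (harmonic, 1 M) above the separated molecules at ωB97M-V/def2-TZVP//B3LYP-D3(BJ)/def2-SVP in the gas phase. Its counterpart with the Grimme treatment is a barrier of 23.7 kcal/mol in free energy (low modes after Grimme, 1 M) above the separated molecules at ωB97M-V/def2-TZVP//B3LYP-D3(BJ)/def2-SVP in the gas phase.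

Now the level of theory: same structures, other energies. Keeping the structures of the saddle point and of the minima on both sides as B3LYP-D3(BJ)/def2-SVP gave them, the barrier in electronic energy above the separated molecules in the gas phase is 7.9 kcal/mol at B3LYP-D3(BJ)/def2-SVP, 14.0 kcal/mol at B3LYP/6-31G(d), 10.4 kcal/mol at M06-2X/6-311+G(d,p), 7.0 kcal/mol at PBE0-D3(BJ)/def2-SVP and 11.7 kcal/mol at ωB97M-V/def2-TZVP. Taking these one at a time, going from B3LYP-D3(BJ)/def2-SVP to B3LYP/6-31G(d)//B3LYP-D3(BJ)/def2-SVP, in electronic energy in the gas phase, raises the barrier, counted from the separated molecules, by 6.2 kcal/mol. Next in the row, going from B3LYP-D3(BJ)/def2-SVP to M06-2X/6-311+G(d,p)//B3LYP-D3(BJ)/def2-SVP, in electronic energy in the gas phase, raises the barrier, counted from the separated molecules, by 2.6 kcal/mol. For the remaining one, going from B3LYP-D3(BJ)/def2-SVP to PBE0-D3(BJ)/def2-SVP//B3LYP-D3(BJ)/def2-SVP, in electronic energy in the gas phase, moves the barrier, counted from the separated molecules, by 0.8 kcal/mol, which counts as about the same.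

Finally, where the step leads. The path ends with a reaction energy in electronic energy between the minima at the two ends of the path at ωB97M-V/def2-TZVP//B3LYP-D3(BJ)/def2-SVP in the gas phase that comes to -59.5 kcal/mol. The geometry's own level has a reaction energy in electronic energy between the minima at the two ends of the path at B3LYP-D3(BJ)/def2-SVP in the gas phase that comes to -56.2 kcal/mol. The two sides also show a reaction energy in electronic energy between the separate, relaxed molecules of the two sides at ωB97M-V/def2-TZVP//B3LYP-D3(BJ)/def2-SVP in the gas phase that comes to -63.1 kcal/mol. The blind forecast of -52.0 kcal/mol for the reaction energy in electronic energy between the separate, relaxed molecules of the two sides at ωB97M-V/def2-TZVP//B3LYP-D3(BJ)/def2-SVP in the gas phase lies 11.1 kcal/mol over the calculated value.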